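The forecaster thought first of a four-membered ring opening while the carboxamide group shifts from one ring carbon to its neighbour. The starting material is `N[C:4](=O)[CH:7]1[NH:9][O:2][C:1]1=O`, a ring of four atoms made of C7, C1, O2 and N9, with the carboxamide carbon C4 attached to C7. The product is the open chain `N[C:4](=O)/[C:1]([O-])=[CH:7]\[NH+:9]=[O:2]`. As drawn, C1-O2 breaks, C7-C4 breaks and C1-C4 forms, and the neutral ring becomes a chain that carries a formal negative charge on the oxygen at C1 and a formal positive charge on N9.

The forecaster reasoned that C4 would have to bridge C7 and C1 on its way across, an awkward arrangement for a carbon that belongs to an amide. It reasoned that two single bonds would be given up while the repayment from the new double bonds should arrive only toward the end. The forecaster argued that separating charge in a small molecule with no surroundings would be costly, so that the step should run against the energy gradient. It thought that opening the small ring would give something back, but that this should not cover the cost. From this the forecaster expected a demanding climb. It inferred that the transition state would be late, that the new bond from C4 to C1 would be substantially made there, and that the ring bond between C1 and O2 would be stretched somewhat beyond that distance.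

Now to the geometry of the saddle point, where the reacting atoms form a ring of five atoms. The migrating carbon is found with C1-C4 at 1.93 Å at the transition state, on its way to C1-C4 at 1.54 Å at the product end of the path. On that distance, the blind forecast of 2.05 Å for C1-C4 at the transition state came out 0.12 Å too long, which counts as a hit. The ring bond to oxygen starts with C1-O2 at 1.36 Å at the reactant end of the path, and the optimised saddle point has C1-O2 at 1.56 Å at the transition state. The forecast of 2.10 Å for C1-O2 came out 0.54 Å too long. The bond that C4 leaves has gone from C7-C4 at 1.53 Å at the reactant end of the path to C7-C4 at 2.31 Å at the transition state.

How far has each bond come? A word on the measures used: bond orders are Wiberg bond orders in the IAO basis and charges are IAO charges, at B3LYP-D3(BJ)/def2-SVP. By that count C7-C4 has covered 81% of the way to its product bond order at the transition state, while C1-C4 has covered 46% of the way to its product bond order and C1-O2 has covered 36% of the way to its product bond order. Between the two breaking bonds, the bond order of C7-C4 at the transition state, 0.18, is smaller than that of C1-O2, 0.70, and along the path C1-O2 lags behind C7-C4. Two of the ring bonds that stay in the chain appear as C7-N9 with a bond order of 1.37 at the transition state and N9-O2 with a bond order of 1.03. Along the path the bonds change in one stage, and on average the three forming and breaking bonds stand at 54% of their change in bond order at the transition state. As to where the saddle point lies on the path, the blind forecast that the transition state would be late does not hold: this is a central transition state.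

That leaves the energies, and for these the level is ωB97M-V/def2-TZVP//B3LYP-D3(BJ)/def2-SVP in the gas phase and the energies are given in electronic energy, unless something else is named; a barrier is counted from the minimum at the reactant end of the path. Going from the ring to the open chain comes with a reaction energy in electronic energy between the minima at the two ends of the path at ωB97M-V/def2-TZVP//B3LYP-D3(BJ)/def2-SVP in the gas phase that comes to 20.3 kcal/mol. For the climb itself the calculation returns a barrier in electronic energy above the minimum at the reactant end of the path at ωB97M-V/def2-TZVP//B3LYP-D3(BJ)/def2-SVP in the gas phase that comes to 60.1 kcal/mol. Set against this figure, the blind forecast of 52.0 kcal/mol for the barrier in electronic energy above the minimum at the reactant end of the path at ωB97M-V/def2-TZVP//B3LYP-D3(BJ)/def2-SVP in the gas phase came out 8.1 kcal/mol too low.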